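Look at the drawing with me, and keep your eye on the labelled atoms: `n1(-c2cc(OC)ccc2)ccnc1/C=C/C(=O)/[CH:9]=[CH:5]/c1nccn1-c1cccc(OC)c1.O=C(OC)C[S-:7]>>c1nc(/C=C/C(=[CH:9]\[C@H:5]([S:7]CC(OC)=O)c2nccn2-c2cccc(OC)c2)[O-])n(c1)-c1cc(ccc1)OC`. What sits on the reacting atoms? You can see that C5 carries one hydrogen and an imidazole ring, joined through the ring carbon between its two nitrogens. That ring has a methoxyphenyl group on one nitrogen. C9 is the neighbour of C5, and it is bonded to the carbonyl carbon. On the other side of that carbonyl stands a second alkene arm with the same ring system. S7 bears the negative charge and is bonded to a methylene next to the ester group.

As drawn, the step is a conjugate addition of a thiolate to an unsaturated carbonyl compound.

Which bonds change? C5-S7 forms, C5-C9 falls to a single bond, the bond from C9 to the carbonyl carbon rises to a double bond, and that carbon's bond to oxygen falls to a single bond. In the product, the negative charge stands on the former carbonyl oxygen.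

What would you predict from this alone? The forecaster thought the imidazole ring would add to the electrophilicity of C5. The forecaster expected the enolate to stay conjugated with the second alkene, but was mistaken that this would spread the charge: that alkene is cross-conjugated, and resonance puts the charge only on the enolate oxygen and C9. The ester group should lower the nucleophilicity of the thiolate a little and leave it reactive. The forecaster reasoned that the bound anion would give up some stabilization on moving to C5. Breaking the conjugation of the enone should also cost energy. The forecaster judged that the gas phase would leave the thiolate nothing to shed, and it expected that to ease the barrier. The forecaster reasoned that the delocalized enolate would be a stable anion but that a carbon-sulfur sigma bond would replace a pi bond. It concluded that the transition state should be fairly early, with C5-S7 much longer than its final value.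

Now the calculation.

OrbMol v2 (a neural network potential) gave both geometries and energies. The potential imitates ωB97M-V/def2-TZVPD. Energies and geometries both include a correction from a small network taught on related steps at the potential's target DFT level.

The measure is gas-phase electronic energy, from the complex of both partners.

Bond orders (Wiberg) and charges are those of GFN2-xTB.

How long is the forming bond? The saddle point shows C5-S7 measuring 2.23 Å at the saddle point, and the other side of the step has a C5-S7 separation of 1.94 Å at the product end.

The blind forecast of 2.45 Å for C5-S7 at the transition state is 0.22 Å longer than the calculated value.

And the bond orders? The same structure carries a bond order of 0.49 for C5-S7 beside a bond order of 1.34 for C5-C9.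

Which partner supplies the electrons? The thioglycolate thiolate has given up electron density at the transition state, and the substrate has taken up electron density at the transition state.

How high is the climb? The calculation returns an activation barrier of 2.1 kcal/mol. The barrier starts from a single conformer and arrangement of the partners, and a lower one may exist.

On that height, the blind forecast of 6.0 kcal/mol for the barrier lies 3.9 kcal/mol over the calculated value.

Where does the step finish? You arrive at a 0.5 kcal/mol reaction energy, between the two end minima. One barrier of the step, forward or back, is near the error of the method. The saddle point lies below the separated partners.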